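Here is my structure: `O=C(N)[C@@H]([NH:9][C:3](=O)[C@H:7]1[N:5]([C:4](=[O:6])[C@@H:8]2[CH2:10]CC[NH:2]2)[CH2:1]CC1)C`. I begin at the methyl end. The methyl group sits on a carbon that also carries a primary amide and a nitrogen. That nitrogen holds H9 and bonds to C3, a carbonyl carbon. C3 bonds to C7, and C7 belongs to a five-membered ring. That ring runs through N5, and C1 is the other ring neighbour of N5. N5 has no hydrogen. Its third bond goes to C4, and there I stop. C4 holds O6 and C8. C8 sits in a second five-membered ring, which also contains N2 and C10.

Both energies and geometries were taken from OrbMol v2, a neural network potential. I put my finger on the moving bond, C4-N5. What happens here is a rotation around the carbon-nitrogen bond of a tertiary amide.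

The drawing leaves several things open. Which ring atom sits on the side of O6? How far does C4-N5 stretch on the way? Do C4-O6 and C4-C8 change? Does N5 stay in one plane? Do the groups on either side turn too? Does H9 stay near N2? What does the climb cost, and where does the step end?

I take the sides of O6 first. The side of O6 is held by C1 in the form it leaves and by C7 in the form it reaches. At the transition state the dihedral angle O6-C4-N5-C1 comes to 72°; it is about 0° in the form it leaves and about 165° in the form it reaches. In the form it leaves the dihedral angle O6-C4-N5-C7 is about -170°, at the transition state -47°, in the form it reaches about 5°. At the saddle point both groups on N5 lean toward O6, one on each face of the carbonyl plane.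

Now I read the bonds at C4. In the form it leaves C4-N5 is 1.35 Å, at the saddle point 1.44 Å, in the form it reaches 1.37 Å. C4-O6 is 1.22 Å in the form it leaves, 1.20 Å at the saddle point and 1.22 Å in the form it reaches. C4-C8 goes from 1.52 Å in the form it leaves to 1.51 Å at the saddle point and to 1.52 Å in the form it reaches.

Next I look at the atom that carries the two ring bonds. The sum of the three bond angles at N5 is 359° in the form it leaves, about 330° in the transition state and 357° in the form it reaches.

Then I follow the neighbours outward. The group joined through C3-C7 turns as well. C4-C8 turns as well on the way. At the transition state the torsion N5-C4-C8-C10 comes to 115°; it is about -145° in the form it leaves and about 65° in the form it reaches. The distance H9···N2 comes to 2.1 Å in the transition structure, against 2.0 Å in the form it leaves and 3.2 Å in the form it reaches.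

Now I turn to the energies. The zero is the first minimum, with gas-phase electronic energy, where nothing else is named. The climb takes a barrier of 16.8 kcal/mol in electronic energy. The barrier is that of a single starting conformer. I write down a barrier of 16.0 kcal/mol in free energy (298 K, one atmosphere, low modes after Grimme). The step ends 8.8 kcal/mol above its start in electronic energy. The free energy of the step at 298 K comes to 8.2 kcal/mol. That leaves a barrier of 8.0 kcal/mol in electronic energy for the way back.

I keep the origin of these energies in mind. OrbMol v2 approximates ωB97M-V in def2-TZVPD. I take a last look at N5. Only one of the two paths over the top was computed.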